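Bonds to make and break, read off `C[C@H:6]1[O:1][C:5](=O)[CH2:9][CH:7]=[C:2]1c1ccc(Br)cc1>>C/[CH:6]=[C:2](\c1ccc(Br)cc1)[CH:7]=[CH2:9].O=[C:5]=[O:1]`: C9-C5 and C6-O1 break, C9-C7, C2-C6 and O1-C5 each rise to a double bond, and C7-C2 drops to a single bond. As drawn, from left to right, this step is a retro-hetero-Diels-Alder loss of carbon dioxide from a 3,6-dihydro-2-pyranone to a diene.

Note to self on the reactant, `C[C@H:6]1[O:1][C:5](=O)[CH2:9][CH:7]=[C:2]1c1ccc(Br)cc1`: one six-membered ring, with the atoms in the order O1, C5, C9, C7, C2, C6. It is a cyclic ester. O1 is the ring oxygen, and C5 is the carbonyl carbon, bonded to O1 and C9 and carrying an exocyclic oxygen. That oxygen has no label and is drawn doubly bonded to C5 on both sides of the arrow. C9 is a methylene carbon between C5 and C7. C7 bears one hydrogen and is the alkene carbon next to C9. The other alkene carbon, C2, bears the aryl group, a phenyl ring with bromine para to the attachment point, and is bonded to C6. C6 is the stereocentre, bearing a methyl group and one hydrogen besides O1 and C2.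

The right side holds two molecules. One is carbon dioxide, `O=[C:5]=[O:1]`, made up of C5, O1 and the unlabelled oxygen. The other is the open-chain `[CH2:9]=[CH:7]/[C:2](=[CH:6]/C)c1ccc(Br)cc1`, with the ring gone. New in it are the methylene end at C9 and the double bond between C2 and C6, drawn with the methyl group on the same side as the aryl group. C6 is now an alkene carbon bearing the methyl group and one hydrogen.

On geometries from B3LYP-D3(BJ)/def2-SVP throughout: electronic energies in the gas phase, with barriers from the reactant at its lowest located minimum. At B3LYP-D3(BJ)/def2-SVP this step's barrier is 37.2 kcal/mol, at ωB97M-V/def2-TZVP 42.5 kcal/mol: a move by +5.3 kcal/mol. Eight of ten of the 476 steps of its class computed alike show a move between +4.9 kcal/mol and +7.3 kcal/mol, with a median of +5.8 kcal/mol: this step lies inside that span. The barrier at B3LYP-D3(BJ)/def2-SVP with the class's median added came within 1.5 kcal/mol of the barrier at ωB97M-V/def2-TZVP in eight of ten or more of these steps: allow for as much on a next step of the class. Tried on this step: 43.0 kcal/mol expected, 42.5 kcal/mol found at ωB97M-V/def2-TZVP: off by 0.5 kcal/mol, inside the allowance.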